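`C[S@@:8]([CH2:3][CH:9]=[CH2:2])=[N:6]C(=O)c1ccc(C(F)(F)F)cc1`

Take nothing on trust; start with what is drawn. Sulfur S8 carries a methyl group, the allyl chain through C3, and a double bond to N6. Nitrogen N6 in turn carries a benzoyl group, and the ring of that benzoyl group bears a trifluoromethyl group. At the other end of the allyl chain sits the methylene end C2, joined by a double bond to C9. The whole step as drawn: `C[S@@:8]([CH2:3][CH:9]=[CH2:2])=[N:6]C(=O)c1ccc(C(F)(F)F)cc1>>C[S:8][N:6](C(=O)c1ccc(C(F)(F)F)cc1)[CH2:2][CH:9]=[CH2:3]`. As drawn, from left to right, this step is a [2,3] rearrangement of an allyl sulfilimine to an N-allyl sulfenamide. Reading the two sides against each other, C2-N6 forms and C3-S8 breaks. C9-C3 rises to a double bond, and C2-C9 and N6-S8 each drop to a single bond. The methyl group stays on S8 and the benzoyl group stays on N6.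

What should one make of this from the structures alone? The forecaster reasoned that a free allyl cation or radical pair would cost more than a cyclic shift, so the path should run in one stage through a single transition state. The forecaster pictured one cyclic electron flow through the five atoms S8, N6, C2, C9 and C3, so neither bond change should run ahead of the other. The forecaster judged the product to be clearly more stable than the reactant, so the transition state should come early. The forecaster expected the benzoyl group and its trifluoromethyl group to temper the nucleophilicity of N6, and that should raise the barrier somewhat.

Now to the calculation. For everything below, unless something else is named, an energy here is an electronic energy at B3LYP-D3(BJ)/def2-SVP in the gas phase, and a barrier is counted from the minimum at the reactant end of the path. As for the bonds, the bond orders are of Wiberg's kind, in the IAO basis.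

Where do C2-N6 and C3-S8 stand on the climb? At 26% of the stretch of the path in which the bonds change the electronic energy at B3LYP-D3(BJ)/def2-SVP in the gas phase is 12.0 kcal/mol above the minimum at the reactant end of the path, with C2-N6 at 2.53 Å (bond order 0.14), C3-S8 at 2.29 Å (0.52).

And where does the summit sit? The transition state lies at 48% of the stretch of the path in which the bonds change.

How high is that pass? The calculation gives a barrier in electronic energy above the minimum at the reactant end of the path at ωB97M-V/def2-TZVP//B3LYP-D3(BJ)/def2-SVP in the gas phase that comes to 25.0 kcal/mol. Right beside it stands a barrier in electronic energy above the minimum at the reactant end of the path at B3LYP-D3(BJ)/def2-SVP in the gas phase that comes to 14.6 kcal/mol. The blind forecast of 21.0 kcal/mol for the barrier in electronic energy above the minimum at the reactant end of the path at B3LYP-D3(BJ)/def2-SVP in the gas phase came out 6.4 kcal/mol too high.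

As to the character of the summit, the blind forecast that the transition state would be early does not hold: judged by how far the bond changes have come at the transition state, 47% on average (under 40% early, over 60% late), the transition state is central; the per cent of the stretch says where it lies on the way, which is another measure.

Do C2-N6 and C3-S8 truly keep pace? The blind forecast that the two bonds would change together along the path does not hold: along the path C3-S8 changes before C2-N6. C3-S8 is half changed at 37% of the stretch of the path in which the bonds change, and C2-N6 is half changed at 60% of that stretch.

Is there a halt anywhere along the way? The blind forecast that the path would run in one stage holds: along the path the bonds change in one stage.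

And beyond the summit, what do C2-N6 and C3-S8 look like? At 75% of the stretch of the path in which the bonds change the electronic energy at B3LYP-D3(BJ)/def2-SVP in the gas phase is 7.2 kcal/mol above the minimum at the reactant end of the path, with C2-N6 at 1.77 Å (bond order 0.74), C3-S8 at 2.74 Å (0.10).

The point at 75% of that stretch is not the path's end: its energy stands 25.6 kcal/mol above the minimum at the product end of the path. The calculation finds a reaction energy in electronic energy between the minima at the two ends of the path at B3LYP-D3(BJ)/def2-SVP in the gas phase that comes to -18.4 kcal/mol. A basis as small as def2-SVP describes oxidised sulfur poorly. With the geometries unchanged, a better level, ωB97M-V/def2-TZVP, gives this step a reaction energy of -12.6 kcal/mol.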